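Faced with `c1(noc(-c2ccccc2)c1)[CH2:6]C(=O)Nc1ccccc1.c1ccc2C([N:5]([O:3])C(c2c1)=O)=O>>n1c([CH:6]C(=O)Nc2ccccc2)cc(o1)-c1ccccc1.[OH:3][N:5]1C(=O)c2c(C1=O)cccc2`, the forecaster reasoned that the carbon radical left at C6 would be spread to both sides, over the amide carbonyl and the isoxazole ring. The reaction is a hydrogen atom transfer to the phthalimide N-oxyl radical. The forecaster had the structures, the changing bonds, the method and what was asked, but no number.

Each neighbour was thought to give only moderate stabilisation. Together they should weaken the C6-H6 bond well below that of an ordinary alkyl chain, to about the level of a benzylic bond or somewhat weaker. The forecaster judged the new oxygen-hydrogen bond in the hydroxy imide fairly strong, and it expected a step close to thermoneutral or mildly exothermic. The forecaster pictured the oxyl as strongly electrophilic and C6 as bearing two electron-withdrawing groups; it reasoned that this polar mismatch would raise the barrier a little. Weak contacts of the amide hydrogen or the aryl rings with the oxyl might offset part of that rise. The forecaster assumed that the entropy cost of association was largely paid in a barrier of this kind, and it expected the free energy barrier to stay close to the electronic one.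

For the geometry, the forecaster expected a near-thermoneutral transfer to leave the hydrogen almost central between carbon and oxygen. It reasoned that H6-O3 should be the shorter of the two distances, since it thought an oxygen-hydrogen bond naturally shorter than a carbon-hydrogen bond.

The source of structures and energies is a neural network potential named OrbMol v2. The potential approximates ωB97M-V/def2-TZVPD. The electronic energies were corrected by a small network trained on like steps at the potential's target DFT level. Numbers mean gas-phase free energy (low modes treated after Grimme, 298 K, 1 atm), measured from the partners' complex.

The transfer of H6 from C6 to O3 faces a 22.3 kcal/mol barrier. The blind forecast of 13.0 kcal/mol for the barrier came out 9.3 kcal/mol too low. The start is one located arrangement of the partners, in one conformer, which need not be the lowest.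

Now the geometry, beginning on the carbon side, where the calculation returns C6-H6 measuring 1.09 Å at the path's start and C6-H6 measuring 1.35 Å at the saddle. The forecast of 1.30 Å for C6-H6 ended up 0.05 Å too short.

O3 is also bonded to N5, and the computed structures carry N5-O3 measuring 1.25 Å at the reactant end of the path, N5-O3 measuring 1.32 Å in the transition state and N5-O3 measuring 1.36 Å at the product end of the path.

On the oxygen side, the hydroxy imide has H6-O3 of length 0.98 Å at the end of the path, and the saddle point has H6-O3 at 1.19 Å in the transition structure. The guess of 1.22 Å for H6-O3 came out 0.03 Å too long. A hydrogen bond that is not drawn joins the former H6 to a ring nitrogen at the end. The correction enters the electronic energy only, and the thermal terms are the potential's own.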